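`CC[C:4]#[N+:8][S-:2].c1csc([CH:1]=[O:9])c1`

An ethyl group sits on C4 of the first molecule. C4 is triply bonded to N8, which bears a formal positive charge, and N8 is joined to S2, which bears a formal negative charge. The second molecule is an aldehyde: C1 carries one hydrogen and a thiophene ring, and O9 is doubly bonded to C1. The step as drawn is `CC[C:4]#[N+:8][S-:2].c1csc([CH:1]=[O:9])c1>>CC[C:4]1=[N:8][S:2][O:9][C@H:1]1c1cccs1`.

As drawn, from left to right, this step is a 1,3-dipolar cycloaddition of a nitrile sulfide to a carbonyl group.

This way round is one of two ways in which these two partners could add; calculation alone does not settle which way such partners take in an experiment.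

Which bonds change in the drawing? Two new bonds appear: C4-C1 forms, and S2-O9 forms. C1-O9 drops to a single bond. C4-N8 is drawn triple on the left and double on the right. The product contains a five-membered ring of C4, N8, S2, O9 and C1, with the ethyl group still on C4 and the thiophene ring still on C1. The sulfur of the thiophene ring stays outside the new ring.

How high is the saddle point between these two sides? The saddle point and the minima on both sides were optimised at B3LYP-D3(BJ)/def2-SVP, and every other level here is a single point on those structures. Unless the sentence names something else, read every energy as electronic energy at B3LYP-D3(BJ)/def2-SVP in the gas phase and every barrier as measured from the separated molecules. On this footing the calculation finds a 14.2 kcal/mol barrier in electronic energy above the separated molecules at B3LYP-D3(BJ)/def2-SVP in the gas phase.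

What height comes out when the functional is exchanged and the basis set is kept? One single point gives a 12.4 kcal/mol barrier in electronic energy above the separated molecules at PBE0-D3(BJ)/def2-SVP//B3LYP-D3(BJ)/def2-SVP in the gas phase. A second exchange of functional brings a 17.6 kcal/mol barrier in electronic energy above the separated molecules at ωB97X-D/def2-SVP//B3LYP-D3(BJ)/def2-SVP in the gas phase.

And when that functional stays and the basis set is exchanged? This single point yields a 20.7 kcal/mol barrier in electronic energy above the separated molecules at ωB97X-D/def2-TZVP//B3LYP-D3(BJ)/def2-SVP in the gas phase.

Now the two ends of the step: what energy separates the reactants from the ring? The level of the geometry gives a reaction energy that comes to -10.4 kcal/mol in electronic energy between the separate, relaxed molecules of the two sides at B3LYP-D3(BJ)/def2-SVP in the gas phase. The first single point has a reaction energy that comes to -17.5 kcal/mol in electronic energy between the separate, relaxed molecules of the two sides at PBE0-D3(BJ)/def2-SVP//B3LYP-D3(BJ)/def2-SVP in the gas phase. The second comes out with a reaction energy that comes to -15.0 kcal/mol in electronic energy between the separate, relaxed molecules of the two sides at ωB97X-D/def2-SVP//B3LYP-D3(BJ)/def2-SVP in the gas phase. The third brings a reaction energy that comes to -16.5 kcal/mol in electronic energy between the separate, relaxed molecules of the two sides at ωB97X-D/def2-TZVP//B3LYP-D3(BJ)/def2-SVP in the gas phase.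

How large is each shift of the barrier, measured against the level of the geometry? Taking the levels in the same order, going from B3LYP-D3(BJ)/def2-SVP to PBE0-D3(BJ)/def2-SVP//B3LYP-D3(BJ)/def2-SVP, in electronic energy in the gas phase, lowers the barrier, counted from the separated molecules, by 1.8 kcal/mol. Next, going from B3LYP-D3(BJ)/def2-SVP to ωB97X-D/def2-SVP//B3LYP-D3(BJ)/def2-SVP, in electronic energy in the gas phase, raises the barrier, counted from the separated molecules, by 3.4 kcal/mol. Finally, going from B3LYP-D3(BJ)/def2-SVP to ωB97X-D/def2-TZVP//B3LYP-D3(BJ)/def2-SVP, in electronic energy in the gas phase, raises the barrier, counted from the separated molecules, by 6.5 kcal/mol.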